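Here are the drawn structures: `S1(=O)(=O)CCC(=CC1)c1ccc(cc1F)N1C[C@@H](OC1=O)Cn1nnc([C:9]#[CH:2])c1.c1c(ccc(c1)F)C[N:3]=[N+:8]=[N-:6]>>n1n(cc(n1)-[c:9]1[cH:2][n:6][n:8][n:3]1Cc1ccc(F)cc1)C[C@@H]1OC(N(c2ccc(c(F)c2)C2=CCS(=O)(CC2)=O)C1)=O`. What do you see on the left? The substrate carries a terminal alkyne: C2 bears the hydrogen, and C9 is attached to a triazole ring. The fluorobenzyl azide has the nitrogen chain N3, N8, N6, with N3 bonded to the benzylic carbon. And on the right? A new triazole ring has appeared, with the fluorobenzyl group on N3 and the old triazole on C9, so these two substituents sit on neighbouring ring atoms. Two bonds form: C2-N6 and C9-N3. In kind, the step is a cycloaddition of an azide to a terminal alkyne that gives the 1,5-triazole.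

Now put yourself in the place of somebody who has no numbers. The forecaster was shown the drawings, the changing bonds, the method and what was asked, and no number. How high should this barrier be? The forecaster reasoned that the barrier would come mainly from bending both the azide and the alkyne away from linearity. It expected neither partner to be strongly activated. The forecaster thought the electron-poor triazole on the alkyne should help slightly. It expected a small penalty where the benzyl group and that triazole would have to approach each other at the C9-N3 contact. The forecaster reasoned that these large partners should form weak contacts with the sulfone and carbamate groups, and that losing part of that attraction at a tight transition state would push the barrier up.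

What about the two new bonds? The forecaster reasoned that the substituted nitrogen N3 would carry the more nucleophilic lone pair. It expected C9-N3 to be the shorter of the two forming bonds at the saddle point and C2-N6 the longer, with the approach at C9 making that gap somewhat smaller.

So what does the calculation say? OrbMol v2 (a neural network potential) supplied energies and geometries. The potential imitates ωB97M-V/def2-TZVPD. A small network taught on similar steps at the potential's target DFT level corrected both geometries and energies. Throughout, the zero is the complex of the two partners, with gas-phase electronic energy. How high is the climb, then? This step faces a 24.5 kcal/mol barrier. The blind guess of 23.0 kcal/mol for the barrier lay 1.5 kcal/mol too low. For the step as a whole, you have an energy of reaction of -67.4 kcal/mol between the minima at either end. Only one starting arrangement and conformer of the partners was followed.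

Let us turn to the geometry. GFN2-xTB supplied charges and Wiberg bond orders. What do you find at the saddle point? The two new bonds show C2-N6 with a bond order of 0.32 at the transition state and C9-N3 with a bond order of 0.23. Inside the two partners there is C2-C9 with a bond order of 2.52, beside N8-N6 with a bond order of 2.05.

You also need a yardstick for the distances. The product has a C2-N6 length of 1.36 Å at the end of the path and C9-N3 measuring 1.36 Å at the product end of the path. And the saddle point itself? The computed structure shows C2-N6 of length 2.08 Å in the transition state. The guess of 2.20 Å for C2-N6 lay 0.12 Å too long. The other new bond appears as C9-N3 measuring 2.17 Å in the transition structure. The guess of 2.09 Å for C9-N3 lay 0.08 Å too short. The guess that C9-N3 would be the shorter of the two forming bonds did not hold, since C2-N6 is the shorter at this saddle point.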